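The same substituents sit on the same ring carbons on both sides of this step, and one drawing serves for start and end: `[O:3](c1cc(/C=C/c2ccc(O)cc2)cc(c1)O)[C@@H:4]1[O:5][CH2:10][C@@H:7]([O:9]C(=O)C)[C@H:8]([OH:2])[C@H:6]1[OH:1]`. No bond forms or breaks: this is a tetrahydropyran ring passing out of its chair. The ring runs C7-C10-O5-C4-C6-C8, with C8 bonded back to C7. OrbMol v2 (a neural network potential) yielded the energies and structures. C7 carries an acetate through O9, C8 and C6 carry the hydroxyl groups O2 and O1, and C10 is the ring methylene. C4, bonded to the ring oxygen O5, carries through O3 a hydroxyl-bearing benzene ring, from which an alkene leads to a second such ring. Which way do the oxygens on the ring point at the start, and what shape does the ring reach? O9 on C7 is equatorial, O3 on C4 is equatorial, O1 on C6 is equatorial and O2 on C8 is equatorial in the starting chair. From the chair the ring moves to a twist-boat. How far does the ring pucker at each of the three points? In the chair the total pucker of the ring is 0.58 Å, at the saddle point 0.55 Å, in the twist-boat 0.76 Å. The potential was trained to match ωB97M-V/def2-TZVPD. What does the passage over the transition state cost in energy? Gas-phase electronic energy is meant, counted from the starting minimum. This step carries a barrier of 7.9 kcal/mol. The path began from a single initial conformer. The end lies 1.7 kcal/mol above the start, and the path carries 6.2 kcal/mol for the reverse step. The other chair lies beyond this step and was left out.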